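`O=C1CC[N+:2](=[CH2:8])[N-:9]1.C[Se][CH:6]=[CH2:5]>>C[Se][C@@H:6]1[CH2:8][N:2]2CCC(=O)[N:9]2[CH2:5]1`

`O=C1CC[N+:2](=[CH2:8])[N-:9]1.C1CC1[CH:6]=[CH2:5]>>O=C1CC[N:2]2[CH2:8][C@H:6](C3CC3)[CH2:5][N:9]12`

Each of the two reactions drawn here, read from left to right, is a 1,3-dipolar cycloaddition of an azomethine imine to an alkene.

The methylseleno member and the cyclopropyl member share one azomethine imine, `O=C1CC[N+:2](=[CH2:8])[N-:9]1`. Its five-membered ring holds the adjacent nitrogens N2 and N9, two methylene carbons and a carbonyl carbon bonded to N9. N2 bears the formal positive charge and a double bond to the exocyclic methylene carbon C8; N9 bears the formal negative charge. Each partner is a monosubstituted alkene, with the terminal methylene carbon C5 doubly bonded to C6. In both reactions the same two bonds form: C8-C6 and N9-C5. No bond breaks; C8-N2 and C6-C5 each drop to a single bond, and both formal charges disappear. The one group that is changed stands on C6, an atom that gains a bond: in the methylseleno member it is a methylseleno group, attached through selenium, and in the cyclopropyl member a cyclopropyl group, attached through a ring carbon. Each product is bicyclic: a new five-membered ring of N2, C8, C6, C5 and N9 shares the nitrogen-nitrogen bond with the original ring, which keeps its carbonyl group. C6 is a stereocentre as drawn and bears the varied group.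

No structure is optimised anew for the other kind of energy: geometries and harmonic frequencies are those of B3LYP-D3(BJ)/def2-SVP; the level B3LYP-D3(BJ)/def2-SVP and the gas phase apply to every barrier here; a gap is called only where it is larger than 1.0 kcal/mol; both members' barriers are counted from the separated molecules; zero-point-corrected means that the zero-point energy of the harmonic vibrations is added to the electronic energy.

In electronic energy one finds a barrier of 5.2 kcal/mol for the methylseleno member and of 7.7 kcal/mol for the cyclopropyl member; the methylseleno member's is the lower by 2.5 kcal/mol.

In the zero-point-corrected energy, the methylseleno member has a barrier of 6.7 kcal/mol and the cyclopropyl member one of 9.4 kcal/mol; between the two lies a gap of 2.7 kcal/mol, the methylseleno member being the lower.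

The change from electronic energy to the zero-point-corrected energy moves the methylseleno member's barrier by +1.5 kcal/mol and the cyclopropyl member's by +1.7 kcal/mol: the gap (the cyclopropyl member's barrier less the methylseleno member's) goes from +2.5 kcal/mol to +2.7 kcal/mol and so moves by 0.2 kcal/mol.

Taking the counted pairs of the class together, 66 pairs of 96 reactions, by size, the median move is 1.6 kcal/mol for a barrier and 0.2 kcal/mol for a gap, and eight gaps of ten move by 0.4 kcal/mol or less; the order that is called in electronic energy, in 42 pairs, stands in the zero-point-corrected energy in 42, is turned round in none and is too close to call in none; the count takes in this pair too.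

As for a further pair of this class, take the gap in electronic energy as the estimate of the gap in the zero-point-corrected energy, usually to within 0.4 kcal/mol; a single barrier is another matter: its median move, 1.6 kcal/mol, is at least twice the gap's, 0.2 kcal/mol; the 0.4 kcal/mol comes from the spread of the gaps' moves and says nothing of the error of the harmonic treatment.

Worked on this pair: a move of 0.2 kcal/mol, within the allowance of 0.4 kcal/mol; the pair's order holds: the methylseleno member has the lower barrier in electronic energy and in the zero-point-corrected energy.

How often such an estimate holds was counted on some computed cases of the class; for further cases it may hold less often.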